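`C[C:6](C)=[N+:1]=[N-:8].C[C:3](C=O)=[CH2:5]`

Of the bonds C6-C5, N8-C3, C6-N1 and C5-C3, which have to be made and which drop to a single bond in `C[C:6](C)=[N+:1]=[N-:8].C[C:3](C=O)=[CH2:5]>>C[C:6]1(C)[N:1]=[N:8][C@:3](C)(C=O)[CH2:5]1`? As drawn, from left to right, this step is a 1,3-dipolar cycloaddition of a diazo compound to an alkene.

What is the first molecule? `C[C:6](C)=[N+:1]=[N-:8]` is the diazo compound. C6 carries two methyl groups and a double bond to N1. N1 carries a formal positive charge and a double bond to N8. N8 stands at the end of the chain and carries a formal negative charge.

What is the second molecule? `[CH2:5]=[C:3](C)C=O` is the alkene, and it is also an aldehyde. C3 carries a methyl group and the aldehyde group, and its double bond runs to C5, a methylene end with two hydrogens. The aldehyde group is drawn the same on both sides of the reaction.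

Which atoms meet? C6-C5 forms, a new bond from the carbon of the diazo compound to the methylene end. N8-C3 forms, a new bond from the terminal nitrogen to the alkene carbon that bears the methyl and aldehyde groups. C6-N1 drops to a single bond, and C5-C3 drops to a single bond. N1 and N8 stay joined to each other by a double bond in both drawings. No atom leaves: the product holds every atom of both molecules.

What is new in the product? `C[C:6]1(C)[CH2:5][C@@:3](C)(C=O)[N:8]=[N:1]1` has a five-membered ring, and the formal charges are gone. The ring holds two adjacent nitrogens. C6 now bears its two methyl groups, N1 and C5. C3 now bears its methyl group, its aldehyde group, N8 and C5, and the drawing gives it a defined configuration.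

Gas phase, electronic energies, barriers from the separated molecules; the geometries come from B3LYP-D3(BJ)/def2-SVP. 3.0 kcal/mol at B3LYP-D3(BJ)/def2-SVP, 5.9 kcal/mol at B3LYP-D3(BJ)/def2-TZVP: this step's barrier moves by +2.9 kcal/mol between the two. Among the 633 steps of its class computed alike the median move is +2.9 kcal/mol; between +2.1 kcal/mol and +4.3 kcal/mol lie eight of ten: this step lies inside that span. In eight of ten or more of these steps the class's median, added to the barrier at B3LYP-D3(BJ)/def2-SVP, gave the barrier at B3LYP-D3(BJ)/def2-TZVP to within 1.4 kcal/mol: on a next step of the class computed alike allow for that much. Held against this step: the sum, 5.9 kcal/mol, lies 0.0 kcal/mol from the barrier at B3LYP-D3(BJ)/def2-TZVP, 5.9 kcal/mol: inside the allowance.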